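Let us start with what is drawn. The dipole `[CH2:1]=[N+:5]=[N-:3]` is three atoms in a row: the methylene carbon C1, the central nitrogen N5 with its formal positive charge, and the terminal nitrogen N3 with the negative one. The alkene `[CH2:7]=[CH:2]N(C)C` has the dimethylamino group on C2 and a bare methylene end at C7. Two bonds form, C1-C2 and N3-C7, and the reacting atoms close a ring of five atoms, giving `CN(C)[CH:2]1[CH2:1][N:5]=[N:3][CH2:7]1`. The amino group ends up on the ring carbon next to C1.

What would we say with no computer at hand? The forecaster reasoned that both partners are nucleophilic and that the pairing is therefore electronically mismatched. It reasoned that the orbital gap would be wide for that reason, so the climb should exceed that of an addition to an electron-poor alkene. The forecaster also thought that the amino group would get in the way at C2. For the reaction energy, the forecaster argued that two pi bonds are traded for two sigma bonds in an easy ring. It expected the weak azo link and the lost conjugation of the enamine to take something back.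

Now we need an energy, and a convention for it: barriers are counted from the separated molecules; unless something else is named they are given in electronic energy, in the gas phase, at ωB97M-V/def2-TZVP//B3LYP-D3(BJ)/def2-SVP. The saddle point then stands at a barrier of 21.9 kcal/mol in electronic energy above the separated molecules at ωB97M-V/def2-TZVP//B3LYP-D3(BJ)/def2-SVP in the gas phase. On the height of it, the blind forecast of 17.0 kcal/mol for the barrier in electronic energy above the separated molecules at ωB97M-V/def2-TZVP//B3LYP-D3(BJ)/def2-SVP in the gas phase came out 4.9 kcal/mol too low. The blind forecast of -38.0 kcal/mol for the reaction energy in electronic energy between the separate, relaxed molecules of the two sides at ωB97M-V/def2-TZVP//B3LYP-D3(BJ)/def2-SVP in the gas phase came out 5.0 kcal/mol too low.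

We walk through the kinds of energy next. Zero-point energy is the vibrational energy that a molecule keeps even in its lowest state. With it we have a barrier of 23.5 kcal/mol in electronic energy with zero-point energy above the separated molecules at ωB97M-V/def2-TZVP//B3LYP-D3(BJ)/def2-SVP in the gas phase. The enthalpy version is a barrier of 22.6 kcal/mol in enthalpy above the separated molecules at ωB97M-V/def2-TZVP//B3LYP-D3(BJ)/def2-SVP in the gas phase. Then comes a barrier of 34.8 kcal/mol in free energy (harmonic, 1 atm) above the separated molecules at ωB97M-V/def2-TZVP//B3LYP-D3(BJ)/def2-SVP in the gas phase. Treating the low modes differently, we write a barrier of 35.1 kcal/mol in free energy (low modes after Grimme, 1 atm) above the separated molecules at ωB97M-V/def2-TZVP//B3LYP-D3(BJ)/def2-SVP in the gas phase. Changing the standard state as well leaves a barrier of 33.2 kcal/mol in free energy (low modes after Grimme, 1 M) above the separated molecules at ωB97M-V/def2-TZVP//B3LYP-D3(BJ)/def2-SVP in the gas phase.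

Same geometries, other levels: the barrier in electronic energy above the separated molecules in the gas phase, always with the saddle point and the minima on both sides as optimised at B3LYP-D3(BJ)/def2-SVP, comes to 18.3 kcal/mol at B3LYP-D3(BJ)/def2-SVP, 20.7 kcal/mol at M06-2X/6-311+G(d,p), 18.9 kcal/mol at PBE0-D3(BJ)/def2-TZVP, 23.6 kcal/mol at ωB97X-D/def2-TZVP and 21.9 kcal/mol at ωB97M-V/def2-TZVP. Against the geometry's own level, in electronic energy in the gas phase, the change from B3LYP-D3(BJ)/def2-SVP to ωB97X-D/def2-TZVP//B3LYP-D3(BJ)/def2-SVP raises the barrier, counted from the separated molecules, by 5.3 kcal/mol. Likewise, in electronic energy in the gas phase, the change from B3LYP-D3(BJ)/def2-SVP to PBE0-D3(BJ)/def2-TZVP//B3LYP-D3(BJ)/def2-SVP moves the barrier, counted from the separated molecules, by 0.7 kcal/mol, which counts as about the same.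

The media come at the end of our board. For acetonitrile, going from the gas phase to a conductor-like polarizable continuum model of acetonitrile at B3LYP-D3(BJ)/def2-SVP, in electronic energy, raises the barrier, counted from the separated molecules, by 1.2 kcal/mol. With the other model, going from the gas phase to the SMD (solvation model based on density) continuum model of acetonitrile at B3LYP-D3(BJ)/def2-SVP, in electronic energy, moves the barrier, counted from the separated molecules, by 0.4 kcal/mol, which counts as about the same. And for toluene, going from the gas phase to the SMD (solvation model based on density) continuum model of toluene at B3LYP-D3(BJ)/def2-SVP, in electronic energy, moves the barrier, counted from the separated molecules, by 0.1 kcal/mol, which counts as about the same.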